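`[F:9][C:7][F:4].COc1ccc(C(C)(C)[C:5]#[CH:1])cc1`

Two bonds have to be made, C7-C1 and C7-C5, and one has to give up order, C1-C5: `[F:9][C:7][F:4].COc1ccc(C(C)(C)[C:5]#[CH:1])cc1>>COc1ccc(C(C)(C)[C:5]2=[CH:1][C@:7]2([F:9])[F:4])cc1`. The step drawn here, read from left to right, is an addition of a singlet carbene to an alkyne (a cyclopropene forms).

On the left stand two molecules. One, `[F:9][C:7][F:4]`, is a single carbon, C7, carrying two fluorines, F9 and F4, and bonded to nothing else. The other, `[CH:1]#[C:5]C(C)(C)c1ccc(OC)cc1`, is an alkyne whose triple bond runs between C1 and C5. C1 is the open end of that triple bond and carries one hydrogen. C5 carries a carbon with two methyl groups on it, and that same carbon is attached to a benzene ring, which has a methoxy group at the opposite position. The carbon next to C5 therefore has four carbon neighbours and no hydrogen. The two alkyne carbons differ in what they carry: one hydrogen on C1, that substituted carbon on C5.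

C7 has to reach both of them. C7-C1 is a new bond and C7-C5 is a new bond, both from the same carbon, and C1-C5 goes from a triple bond to a double bond. No bond breaks outright, no hydrogen moves, and F9 and F4 stay on C7 on both sides of the arrow. The methoxy group, the benzene ring and the two methyl groups take no part in the drawn change. The product, `COc1ccc(C(C)(C)[C:5]2=[CH:1][C:7]2([F:9])[F:4])cc1`, has a new three-membered ring. Its ring atoms are C1, C5 and C7, with the double bond between C1 and C5; C7 now bears F9 and F4 beside its two ring bonds, C1 keeps its hydrogen, and C5 keeps the carbon with the two methyl groups.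

Electronic energies in the gas phase, barriers from the separated molecules; both levels on geometries from B3LYP-D3(BJ)/def2-SVP. This step's barrier reads 5.8 kcal/mol at B3LYP-D3(BJ)/def2-SVP and 8.6 kcal/mol at B3LYP-D3(BJ)/def2-TZVP, a move by +2.8 kcal/mol. In its class, 30 steps computed alike, the same change comes to +2.9 kcal/mol in the median and to between +2.3 kcal/mol and +3.5 kcal/mol in eight of ten: this step lies inside that span. Add the class's median to a barrier at B3LYP-D3(BJ)/def2-SVP: in eight of ten or more of these steps the sum lay within 0.6 kcal/mol of the barrier at B3LYP-D3(BJ)/def2-TZVP; on a next step of the class allow for as much. On this step itself 5.8 kcal/mol with the median added gives 8.7 kcal/mol, 0.1 kcal/mol from the 8.6 kcal/mol at B3LYP-D3(BJ)/def2-TZVP: within that allowance; with nothing added the two barriers lie 2.8 kcal/mol apart; this step is itself among the 30 steps counted.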